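The 2-furyl member: `O=c1o[cH:2][cH:1][cH:8][c:7]1F.c1coc([C:4]#[CH:3])c1>>O=C1O[C@H:2]2[CH:1]=[CH:8][C@:7]1(F)[CH:3]=[C:4]2c1ccco1`

The trimethylsilyl member: `O=c1o[cH:2][cH:1][cH:8][c:7]1F.C[Si](C)(C)[C:4]#[CH:3]>>C[Si](C)(C)[C:4]1=[CH:3][C@:7]2(F)C(=O)O[C@H:2]1[CH:1]=[CH:8]2`

The two reactions shown share their class: either one, taken from left to right as drawn, is a Diels-Alder reaction of a 2-pyrone with an alkyne.

The single change between the two reactions is the group on C4: a 2-furyl group in the 2-furyl member, a trimethylsilyl group in the trimethylsilyl member. On the left-hand side of each reaction stand two molecules. One of them, common to both members, is `O=c1o[cH:2][cH:1][cH:8][c:7]1F`, a six-membered ring of five carbons and one oxygen, with a carbonyl carbon on one side of the ring oxygen and C2 on the other; fluorine sits on C7, and the ring is drawn with double bonds at C7-C8 and C1-C2. The other is a terminal alkyne, with hydrogen on C3 and the varied group on C4. On the right-hand side of each reaction stands one molecule, a bridged bicycle with C2 and C7 as its bridgeheads. Three two-atom bridges join them: C1 and C8, C3 and C4, and the carbonyl carbon with the ring oxygen. Two bonds form, C7-C3 and C2-C4, and no bond breaks as drawn. C7-C8 and C1-C2 each drop to a single bond, C8-C1 rises to a double bond, and C3-C4, triple on the left-hand side, is double on the right-hand side. The varied group stands directly on an atom whose bonds change, on both sides: C4 is an alkyne carbon on the left-hand side and, on the right-hand side, an alkene carbon bonded to C2.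

The reaction energies compared are electronic ones, for the gas phase; structures are not part of the comparison: reactants and products are those optimised at B3LYP-D3(BJ)/def2-SVP for both levels; lower means further towards the negative; at 1.0 kcal/mol or less apart, two reaction energies are too close to call; one definition serves both members: right-hand side less left-hand side, taken between the separate, relaxed molecules of the two sides.

At B3LYP-D3(BJ)/def2-SVP the reaction energy of the 2-furyl member is -40.5 kcal/mol and that of the trimethylsilyl member -33.0 kcal/mol: a difference of 7.5 kcal/mol, and the 2-furyl member lies lower.

Taken at B3LYP-D3(BJ)/def2-TZVP, the reaction energy is -34.1 kcal/mol in the 2-furyl member's case and -26.1 kcal/mol in the trimethylsilyl member's; the two differ by 8.0 kcal/mol, with the 2-furyl member the lower.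

Run the trimethylsilyl member's reaction forwards and the 2-furyl member's backwards, on paper: the energy of that exchange is the trimethylsilyl member's reaction energy less the 2-furyl member's.

Putting B3LYP-D3(BJ)/def2-TZVP in place of B3LYP-D3(BJ)/def2-SVP shifts the 2-furyl member's reaction energy by +6.4 kcal/mol and the trimethylsilyl member's by +6.9 kcal/mol; the difference was +7.5 kcal/mol and becomes +8.0 kcal/mol: a change of 0.5 kcal/mol.

The count for this class covers 550 pairs built from 320 reactions: this change of level shifts a reaction energy by 7.0 kcal/mol and the difference within a pair by 0.6 kcal/mol, median sizes; in eight pairs out of ten the difference changes by at most 1.0 kcal/mol; a lower member is named at B3LYP-D3(BJ)/def2-SVP in 430 pairs; at B3LYP-D3(BJ)/def2-TZVP that member stays lower in 391, gives way in none, and the call is too close in 39; this pair was itself counted for the class.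

For one more pair from the class, take the difference as it stands at B3LYP-D3(BJ)/def2-SVP and use that value at B3LYP-D3(BJ)/def2-TZVP: eight pairs out of ten stay within 1.0 kcal/mol; the lower member stays the lower in 391 of 430 pairs that can be ranked; one reaction energy alone shifts by 7.0 kcal/mol in the median, at least double the 0.6 kcal/mol of a difference; agreement between the two settings is counted; the accuracy of either level is a separate matter.

Carried over unchanged, this pair's difference would be off by 0.5 kcal/mol, within the 1.0 kcal/mol allowed; the ranking is the same both times: the 2-furyl member lies lower at B3LYP-D3(BJ)/def2-SVP and at B3LYP-D3(BJ)/def2-TZVP.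

How often such an estimate holds was counted on some computed cases of the class; for further cases it may hold less often.

With the geometries unchanged, a better level, ωB97M-V/def2-TZVP, gives reaction energies of -43.2 kcal/mol for the 2-furyl member and -34.5 kcal/mol for the trimethylsilyl member.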